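Notes to self on a diazo compound plus cyclopropene. Start with what is drawn. `COC(=O)[C:3](S(C)(=O)=O)=[N+:5]=[N-:9]` has C3 as its diazo carbon, and C3 carries two groups: a methyl ester group and a methylsulfonyl group. N5 sits next to C3 and N9 is the end of the chain, with a formal plus on N5 and a formal minus on N9. The partner `C1[CH:2]=[CH:7]1` is a three-membered ring: C2 and C7 are joined by the double bond, each has one hydrogen, and a methylene carbon links them.

Put the two side by side and the drawn reaction is `COC(=O)[C:3](S(C)(=O)=O)=[N+:5]=[N-:9].C1[CH:2]=[CH:7]1>>COC(=O)[C@@:3]1(S(C)(=O)=O)[N:5]=[N:9][C@@H:7]2C[C@H:2]12`. Two bonds form, C3-C2 and N9-C7, and a ring of five atoms closes: C3, N5, N9, C7, C2. C2-C7 drops to a single bond and becomes the edge shared by the new ring and the old three-membered ring. C3-N5 drops to a single bond as well.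

The fork has nothing to do with which bonds are made: both paths make C3-C2 and N9-C7. They part at C3, the new stereocentre, which keeps both its groups and ends up with one configuration or the other. Path 1 ends at `COC(=O)[C@@:3]1(S(C)(=O)=O)[N:5]=[N:9][C@@H:7]2C[C@@H:2]21`, path 2 at `COC(=O)[C@:3]1(S(C)(=O)=O)[N:5]=[N:9][C@@H:7]2C[C@@H:2]21`. C2 and C7 are drawn alike in both.

The forecaster pictured the methylene bridge rising on one face of the forming ring. It reasoned that path 1 would put the methylsulfonyl group on the bridge side and the ester group away from it. It reasoned that path 2 would do the reverse. The forecaster judged that the tetrahedral sulfonyl group would take up more room near C3 than the planar ester group. It argued that the sulfonyl oxygens would run into the bridge hydrogens on path 1. It thought that the flat ester group would tolerate the bridge side. The forecaster expected that path 2 would have the lower barrier.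

Unless something else is named, an energy here is an electronic energy at ωB97M-V/def2-TZVP on geometries from B3LYP-D3(BJ)/def2-SVP in the gas phase and a barrier is counted from the separated molecules. As for the two barriers, the blind forecast that path 2 would have the lower barrier does not hold: the barrier in electronic energy above the separated molecules at ωB97M-V/def2-TZVP//B3LYP-D3(BJ)/def2-SVP in the gas phase on path 1, 12.8 kcal/mol, and that on path 2, 12.7 kcal/mol, are about the same. Set side by side, the barrier in electronic energy above the separated molecules at ωB97M-V/def2-TZVP//B3LYP-D3(BJ)/def2-SVP in the gas phase of path 2 and that of path 1 lie 0.1 kcal/mol apart, which counts as about the same. Path 2 and path 1 lie too close to name a winner.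

Now the saddle points themselves. Both have the reacting atoms in a ring of five atoms, and both have the carbonyl group on C3 s-trans: its oxygen lies on the side of its bond to C3 away from the double bond C3-N5.

Where on the path do they stand, and how far have the new bonds come? Charges are IAO charges and bond orders are Wiberg bond orders in the IAO basis, at B3LYP-D3(BJ)/def2-SVP. The transition state is early in both paths. On the forming bonds, at the transition state of path 1, C3-C2 and N9-C7 are about equally far along. Turning to the other member, N9-C7 and C3-C2 are about equally far along at the transition state of path 2.

Distances and charges come next: the two paths are about the same in the C3-C2 distance, the N9-C7 distance, the charge on C3, the charge on N9, the charge on C2 and the charge on C7, all at the transition state.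

The products are the two configurations at C3. Path 1 comes to a reaction energy on path 1 of -58.2 kcal/mol in electronic energy between the separate, relaxed molecules of the two sides at ωB97M-V/def2-TZVP//B3LYP-D3(BJ)/def2-SVP in the gas phase. Path 2 comes to a reaction energy on path 2 of -58.9 kcal/mol in electronic energy between the separate, relaxed molecules of the two sides at ωB97M-V/def2-TZVP//B3LYP-D3(BJ)/def2-SVP in the gas phase. Side by side, the reaction energy in electronic energy between the separate, relaxed molecules of the two sides at ωB97M-V/def2-TZVP//B3LYP-D3(BJ)/def2-SVP in the gas phase on path 1, -58.2 kcal/mol, and that on path 2, -58.9 kcal/mol, are about the same.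

For the level that supplied the geometries, the barrier in electronic energy above the separated molecules at B3LYP-D3(BJ)/def2-SVP in the gas phase on path 1, 6.4 kcal/mol, and that on path 2, 6.0 kcal/mol, are about the same.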